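Let us put the two partners on the board: `CC(=O)[N-:1][N+:9](C)=[CH2:6]` and `C[C:7]#[C:4]c1ccco1`. N1 carries the acetyl group and stands next to N9, and N9 bears a methyl group and the methylene end C6. Across the triple bond, C7 carries a methyl group and C4 carries the furan ring. We have two ends on one partner and two carbons on the other, and we can see two ways to pair them.

On path 1 the new bonds are C6-C7 and N1-C4: `CC(=O)[N-:1][N+:9](C)=[CH2:6].C[C:7]#[C:4]c1ccco1>>CC(=O)[N:1]1[N:9](C)[CH2:6][C:7](C)=[C:4]1c1ccco1`. On path 2 the new bonds are C6-C4 and N1-C7: `CC(=O)[N-:1][N+:9](C)=[CH2:6].C[C:7]#[C:4]c1ccco1>>CC(=O)[N:1]1[N:9](C)[CH2:6][C:4](c2ccco2)=[C:7]1C`. On both paths C6-N9 drops to a single bond and C4-C7 drops from a triple to a double bond. Each product holds a five-membered ring, and we can tell the two apart by where the furan ring and the methyl group stand.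

What could we say from these drawings alone? The forecaster reasoned that the acetyl group would pull electron density away from N1. It reasoned, mistakenly, that C6 would then be the nucleophilic end of the dipole; in an azomethine imine such as this, that end is the terminal nitrogen, N1. The forecaster thought that the furan ring would polarise the triple bond and would give C7 the larger frontier-orbital coefficients. The forecaster argued that any charge developing at C4 would be stabilised by delocalisation into the furan ring. On the forecaster's mistaken view of the dipole, pairing C6 with C7 should suit the orbital polarisation on both partners. The forecaster expected that a methyl group at C7 would offer less stabilisation on path 2. The forecaster judged that path 1 would have the lower barrier and guessed a size for the gap.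

For the energies, the level is ωB97M-V/def2-TZVP//B3LYP-D3(BJ)/def2-SVP in the gas phase, the energies are given in electronic energy and a barrier is counted from the separated molecules, unless something else is named. The order of the two barriers comes next: the blind forecast that path 1 would have the lower barrier does not hold: the barrier in electronic energy above the separated molecules at ωB97M-V/def2-TZVP//B3LYP-D3(BJ)/def2-SVP in the gas phase on path 2, 10.4 kcal/mol, is lower than that on path 1, 13.9 kcal/mol. As for the size of the gap, the blind forecast of 2.0 kcal/mol for the gap by which path 1 would lie below the other, both barriers taken in electronic energy above the separated molecules at ωB97M-V/def2-TZVP//B3LYP-D3(BJ)/def2-SVP in the gas phase, came out 5.5 kcal/mol too large.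

Now we walk along each path to its saddle point. Bond orders are Wiberg bond orders in the IAO basis and charges are IAO charges, at B3LYP-D3(BJ)/def2-SVP. The transition state is early in both paths. Path 1 shows lengths of 2.14 Å for C6-C7 and 2.53 Å for N1-C4 at the transition state of path 1, and at the transition state of path 1, N1-C4 is less advanced than C6-C7. Path 2 shows lengths of 2.19 Å for C6-C4 and 2.40 Å for N1-C7 at the transition state of path 2.

We turn to the two alkyne carbons. On path 1 the calculation has C7 with a charge of -0.05 e at the transition state of path 1 and C4 with a charge of -0.04 e. On path 2 we find C4 with a charge of -0.12 e at the transition state of path 2 and C7 with a charge of 0.00 e. At the two ends of the other partner, the two paths are about the same in the charge on C6 and the charge on N1, all at the transition state.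

Setting the two saddle points side by side, the barrier in electronic energy above the separated molecules at ωB97M-V/def2-TZVP//B3LYP-D3(BJ)/def2-SVP in the gas phase of path 2 lies 3.5 kcal/mol below that of path 1. Path 2 is favoured over path 1, of the paths computed. Turning to the two products, the reaction energy in electronic energy between the separate, relaxed molecules of the two sides at ωB97M-V/def2-TZVP//B3LYP-D3(BJ)/def2-SVP in the gas phase on path 2, -63.3 kcal/mol, is lower than that on path 1, -59.8 kcal/mol. Our last comparison stays with the barriers, and the barrier in electronic energy above the separated molecules at B3LYP-D3(BJ)/def2-SVP in the gas phase on path 2, 6.1 kcal/mol, is lower than that on path 1, 7.8 kcal/mol.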